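On the left of `Clc1cccc([C:1]([CH:6]=[C:5]=[O:4])=[O:3])c1.CO[C:10]#[CH:9]>>CO[c:10]1[o:3][c:1](-c2cccc(Cl)c2)[cH:6][c:5](=[O:4])[cH:9]1`, a ketone carbonyl group and a ketene unit share the carbon C6, and a methoxy group sits on the alkyne carbon C10. As drawn, from left to right, this step is a [4+2] cycloaddition of an alpha-oxoketene with an alkyne to a 4H-pyran-4-one. In the ketene, C5 bears O4 through a carbon-oxygen double bond and is joined by a carbon-carbon double bond to C6, which bears one hydrogen. C6 is bonded in turn to C1, the ketone carbon, and C1 bears O3 and a phenyl ring with a chlorine atom meta to that attachment. The partner is methoxyacetylene: C10 bears the methoxy oxygen, and C9, at the other end of the triple bond, bears one hydrogen. The atoms O3, C1, C6 and C5 make an open chain, with the ketone oxygen at one end and the ketene carbon at the other, and the two alkyne carbons bridge these ends. Two bonds form: O3-C10 joins the ketone oxygen to the methoxy-bearing carbon, and C5-C9 joins the ketene carbon to the hydrogen-bearing alkyne carbon. No bond breaks. C1-C6 rises to a double bond. O3-C1 drops to a single bond, and C6-C5 drops to a single bond as well. C10-C9, a triple bond in the alkyne, becomes a double bond when the new ring is written with localised bonds. The product contains a six-membered ring of one oxygen and five carbons, with the methoxy group and the chlorophenyl ring on the two carbons flanking the ring oxygen and a carbonyl group opposite that oxygen. The geometries come from B3LYP-D3(BJ)/def2-SVP; the barriers, electronic energies in the gas phase, count from the separated molecules. +2.9 kcal/mol: by so much this step's barrier moves from B3LYP-D3(BJ)/def2-SVP, 2.7 kcal/mol, to B3LYP-D3(BJ)/def2-TZVP, 5.6 kcal/mol. Among the 127 steps of its class computed alike the median move is +3.4 kcal/mol; between +2.9 kcal/mol and +4.1 kcal/mol lie eight of ten: this step lies at the lower edge of that span. The barrier at B3LYP-D3(BJ)/def2-SVP with the class's median added came within 0.7 kcal/mol of the barrier at B3LYP-D3(BJ)/def2-TZVP in eight of ten or more of these steps: allow for as much on a next step of the class. On this step itself 2.7 kcal/mol with the median added gives 6.1 kcal/mol, 0.5 kcal/mol from the 5.6 kcal/mol at B3LYP-D3(BJ)/def2-TZVP: within that allowance; with nothing added the two barriers lie 2.9 kcal/mol apart; this step is one of the 127 steps counted.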